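Let us start with what the forecaster could see: the drawn structures and the two bonds that change, and not one number of the calculation. Here is the reaction on the board: `o1c2c([c:2]([O-:9])c(cc2)C(=O)/C=C/c2c(Cl)cccc2)c(cc1=O)C.[CH3:8][Br:5]>>c1(cc(oc2ccc(C(/C=C/c3c(cccc3)Cl)=O)[c:2](c12)[O:9][CH3:8])=O)C.[Br-:5]`. What happens here is a halide displacement at carbon by an aryloxide.

On the left stand the substrate, an anion with its charge drawn on O9, and the bromomethane. O9 sits on the ring carbon C2. The ring carbon beside C2 carries a ketone, and the alkene of that ketone runs on to a chlorophenyl ring. The benzene ring is fused to a second six-membered ring that holds a ring oxygen, a carbonyl group and a methyl group. As drawn, O9-C8 forms and C8-Br5 breaks. On the right, O9 carries the methyl group and Br5 stands alone as bromide.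

The forecaster pictured O9 attacking C8 from the back while bromide left from the opposite side. It reasoned that the cost would come mainly from a weak nucleophile and from stretching the carbon-bromine bond. The forecaster thought that the charge on O9 would spread into the ring and onto the neighbouring ketone, and that such an anion would hold its charge well. It expected this delocalisation to raise the barrier above that of a plain phenoxide. The forecaster reasoned that a weak, stabilised nucleophile would shift the transition state later than for hard anions. It expected the carbon-bromine bond to be clearly stretched there, and it expected the forming oxygen-carbon bond to remain well beyond its final length.

Now we turn to the calculation. OrbMol v2 (a neural network potential) gave energies and geometries. Barriers count from the partners' complex, as gas-phase electronic energy, except where stated.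

How high is the climb? For this step the computation yields a barrier that comes to 19.1 kcal/mol. The blind forecast of 17.0 kcal/mol for the barrier ended up 2.1 kcal/mol too low. The path started from a single starting conformer.

Next we look at the bond that breaks. The optimised structures give a C8-Br5 distance of 1.95 Å at the reactant end of the path and C8-Br5 measuring 2.51 Å at the saddle point. The forecast of 2.36 Å for C8-Br5 came out 0.15 Å too short.

What else does the saddle point show? The geometry around C8 has an angle O9-C8-Br5 of 176° at the saddle point. Wiberg bond orders and charges were computed with GFN2-xTB. We read an O9-C8 bond order of 0.45 in the transition state and a C8-Br5 bond order of 0.45, beside a C2-O9 bond order of 1.31. Between the two partners, the substrate has given up charge at the saddle point, and the bromomethane has taken up charge at the saddle point.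

That leaves the bond that forms. Here we have an O9-C8 length of 1.46 Å in the path's last minimum and O9-C8 measuring 1.88 Å at the saddle. The forecast of 2.00 Å for O9-C8 proved 0.12 Å too long. The potential imitates ωB97M-V/def2-TZVPD.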